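Which bonds have to be made and broken on the way from this sulfinate to this sulfone?

The bond to be made and the bond to be broken can be read from the labels of the drawn reaction: `C[S@@:5](=O)[O:9][CH2:6][C:7]#[C:1]c1ccncc1>>C[S@@:5](=O)(=[O:9])[C:1](c1ccncc1)=[C:7]=[CH2:6]`. The step drawn here, read from left to right, is a [2,3] rearrangement of a propargyl sulfinate to an allenyl sulfone.

C1-S5 forms, and C6-O9 breaks. In the reactant, S5 carries a methyl group, one oxygen drawn double and O9, which is singly bonded to S5 and to the methylene carbon C6. C6 is bonded to C7, and C7 is joined by a triple bond to C1, the alkyne carbon that bears a pyridine ring through the ring carbon opposite its nitrogen. In the product, S5 carries the methyl group, two oxygens drawn double, one of them O9, and C1. O9-S5 rises to a double bond. C7-C6 rises to a double bond, and C6 ends as a terminal methylene carbon. C1-C7 is a triple bond on the left of the drawing and a double bond on the right. C1 carries S5 beside the pyridine ring, and C7 stands between two double bonds with no substituent of its own. At the saddle point, the reacting atoms C1, C7, C6, O9 and S5 form a ring of five atoms.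

The geometries are those optimised in the gas phase, and a solvent model enters by single-point energies on them; barriers are told in electronic energy, at B3LYP-D3(BJ)/def2-SVP; barriers are heights above the reactant at its lowest located minimum. This step's barrier is 33.0 kcal/mol in the gas phase and 30.0 kcal/mol in a conductor-like polarizable continuum model of acetonitrile; the shift with the change of medium is -3.0 kcal/mol. Taking the 79 counted steps of the class together, eight of ten shifts lie from -3.1 kcal/mol to -1.3 kcal/mol, around a median of -1.9 kcal/mol; this step belongs to those counted and lies within that span. As for a further step of this class, its barrier in the gas phase less 1.9 kcal/mol stands for the one in the conductor-like model of acetonitrile, in most cases within 1.2 kcal/mol, the farthest that the span runs from its median; the margin speaks of the shift alone and leaves open whether the continuum model is right; the margin of this class is larger than half of its median shift (1.2 kcal/mol against 1.9 kcal/mol): in eight of ten counted steps the barrier shifts the same way, by -3.1 kcal/mol at one end and -1.3 kcal/mol at the other. For the step at hand, 33.0 kcal/mol less 1.9 kcal/mol gives 31.1 kcal/mol; the barrier computed in the conductor-like model of acetonitrile is 30.0 kcal/mol; the two lie 1.1 kcal/mol apart, inside the margin; without the 1.9 kcal/mol of the rule the gap is 3.0 kcal/mol.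

How often such an estimate holds was counted on some computed cases of the class; for further cases it may hold less often.

Oxidised sulfur needs a larger basis than def2-SVP. B3LYP-D3(BJ)/def2-SVP puts this step's gas-phase barrier too high: on the same geometries ωB97M-V/def2-TZVP gives 27.3 kcal/mol.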